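`CC(=O)[C:7]#[N+:5][O-:3].CC[C:4](C)=[S:6]`

Look at the ring of five atoms in which the bonds change: O3, N5, C7, S6 and C4. Here is the step as drawn: `CC(=O)[C:7]#[N+:5][O-:3].CC[C:4](C)=[S:6]>>CC[C@:4]1(C)[O:3][N:5]=[C:7](C(C)=O)[S:6]1`.

As drawn, from left to right, this step is a 1,3-dipolar cycloaddition of a nitrile oxide to a thiocarbonyl group.

Partner A is `CC(=O)[C:7]#[N+:5][O-:3]`, which bears O3, N5 and C7, and partner B is `CC[C:4](C)=[S:6]`, which bears C4 and S6. Read the structures and you can see what has to happen. Two bonds have to form, C7-S6 and O3-C4. C7-N5 is drawn triple in partner A and double in the product, and S6-C4 drops to a single bond. What sits on these atoms? An acetyl group stands on C7, while C4 carries a methyl and an ethyl group. N5 bears a formal plus charge and O3 a formal minus charge.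

So what are your open questions? How long are the two forming bonds at the transition state? The optimised structure has 2.47 Å for C7-S6 and 2.35 Å for O3-C4 at the transition state. Before going on, note that charges are IAO charges and bond orders are Wiberg bond orders in the IAO basis, at B3LYP-D3(BJ)/def2-SVP. Now, how far has each forming bond come? C7-S6 has made 26% of its change in bond order at the transition state, and O3-C4 has made 21% of its change in bond order. And the bonds that lose order? There you find a bond order of 2.11 for C7-N5, a bond order of 1.58 for S6-C4 and a bond order of 1.45 for N5-O3.

Where does that put the saddle point between reactants and product? In the calculation, the transition state is early. Does the path pause anywhere on the way? Here the path runs in one stage.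

Which partner's HOMO lies closer to the other's LUMO? The gap from the HOMO of partner A to the LUMO of partner B at B3LYP-D3(BJ)/def2-SVP, 5.8 eV, is larger than the gap from the HOMO of partner B to the LUMO of partner A at B3LYP-D3(BJ)/def2-SVP, 3.5 eV.

Now for energies, and you need their convention: barriers are counted from the separated molecules; unless something else is named they are given in electronic energy with zero-point energy, in the gas phase, at ωB97M-V/def2-TZVP//B3LYP-D3(BJ)/def2-SVP. What does it cost to bend each partner into shape? The electronic distortion energy of partner A at B3LYP-D3(BJ)/def2-SVP in the gas phase, 12.3 kcal/mol, is larger than that of partner B, 2.6 kcal/mol. Set beside that is an electronic interaction energy of -16.1 kcal/mol between the two distorted partners at the transition state at B3LYP-D3(BJ)/def2-SVP in the gas phase.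

How high is the climb, then? The calculation gives a barrier of 3.6 kcal/mol in electronic energy with zero-point energy above the separated molecules at ωB97M-V/def2-TZVP//B3LYP-D3(BJ)/def2-SVP in the gas phase. And where does the step end? It ends with a -49.1 kcal/mol reaction energy in electronic energy with zero-point energy between the separate, relaxed molecules of the two sides at ωB97M-V/def2-TZVP//B3LYP-D3(BJ)/def2-SVP in the gas phase.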